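A forecaster shown `[C@H]1([C@H]([C@@](O)(CO1)C[N:9](CCC[CH2:7][Br:1])Cc1ccccc1)O)CNC(c1c(cccc1)Cl)=O>>O1C[C@@]([C@H](O)[C@H]1CNC(c1c(Cl)cccc1)=O)(O)C[N+:9]1([CH2:7]CCC1)Cc1ccccc1.[Br-:1]` would first ask what could pay for the charges, since a neutral molecule would be separating into opposite ions in the gas phase. As drawn, the step is a displacement of bromide by an amine of the same chain, which closes a ring. In the reactant, N9 carries a benzyl group, a methylene group joined to the oxygen-containing ring and a four-carbon chain whose terminal carbon C7 bears Br1. The bond N9-C7 forms and C7-Br1 breaks. The product cation holds a new five-membered ring, and bromide is its counterion.

The forecaster reasoned that only the attraction within the developing ion pair and whatever the molecule itself supplies would pay for that charge separation. It reasoned that the transition state should be strongly polar and fairly late. The forecaster thought the closure would cost little entropy, and it assumed that the tether could come close to a collinear attack. The forecaster judged bromide a good leaving group on a primary carbon. The two hydroxyl groups and the amide hydrogen could reach the departing bromide and stabilise it, which should lower the barrier noticeably. Internal contacts in the reactant might offset part of that gain. The forecaster concluded that the tether and these donors would help the barrier. The carbon-bromine bond should be stretched beyond its normal length, and the forming N9-C7 bond should be fairly advanced to suit a late transition state.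

The origin of both geometries and energies is OrbMol v2, a neural network potential. Gas-phase free energy (low modes after Grimme, at 298 K and 1 atm) is meant, measured from the minimum at the start of the path. The climb to the transition state comes out as a 30.6 kcal/mol barrier. The blind guess of 21.0 kcal/mol for the barrier lay 9.6 kcal/mol too low. This step has a reaction energy that comes to 0.0 kcal/mol from the first minimum to the last, where the products stay together as an ion pair. The path was traced from a single starting conformer.

Now the bonds that change. The reactant has C7-Br1 of length 1.95 Å at the start of the path, and the product has N9-C7 measuring 1.51 Å at the path's product end. GFN2-xTB provided the Wiberg bond orders. The saddle point carries C7-Br1 with a bond order of 0.56 in the transition state, next to N9-C7 with a bond order of 0.33. On the side of the leaving group, the computed structure has a C7-Br1 length of 2.48 Å in the transition structure. The forecast of 2.58 Å for C7-Br1 turned out 0.10 Å too long. On the side of the nitrogen, the computed geometry has N9-C7 of length 2.02 Å in the transition state. The guess of 2.07 Å for N9-C7 was 0.05 Å too long. The potential aims to copy ωB97M-V with def2-TZVPD.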